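What barrier and what reaction energy does each level of theory give for the step `N[C@H:4]1[NH:7][C@H:5](O)[NH:2]1>>[H]/[N:7]=[CH:5]\O.[H]/[N:2]=[CH:4]\N`?

The ring of reacting atoms at the saddle point has four atoms: C4, N7, C5 and N2. In the drawn reactant these same atoms are joined in a ring, with the amino group on C4 and the hydroxyl group on C5. Reading across the arrow, C5-N2 breaks and C4-N7 breaks. C5-N7 rises to a double bond, and C4-N2 rises to a double bond. Each product keeps one bond of the old ring and one of the two substituents, and every hydrogen stays on the atom that carries it in the reactant.

The saddle point and the minima on both sides were optimised at B3LYP-D3(BJ)/def2-SVP in the gas phase. Every other level here is a single point on those geometries. Three questions are open. How high is the barrier at each level? What reaction energy does each level give? By how much does each single point shift the barrier against the geometry's own level?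

What follows is electronic energy at B3LYP-D3(BJ)/def2-SVP in the gas phase wherever nothing else is named, with each barrier counted from the minimum at the reactant end of the path. Cleaving the ring through this saddle point costs a barrier of 47.2 kcal/mol in electronic energy above the minimum at the reactant end of the path at B3LYP-D3(BJ)/def2-SVP in the gas phase. The other levels come one after another, beginning with the one that shares the basis set of the geometry's own level. That single point gives a barrier of 47.2 kcal/mol in electronic energy above the minimum at the reactant end of the path at B3LYP/def2-SVP//B3LYP-D3(BJ)/def2-SVP in the gas phase. The two remaining levels share a basis set of their own. The first of them gives a barrier of 49.3 kcal/mol in electronic energy above the minimum at the reactant end of the path at M06-2X/def2-TZVP//B3LYP-D3(BJ)/def2-SVP in the gas phase. The second gives a barrier of 49.4 kcal/mol in electronic energy above the minimum at the reactant end of the path at ωB97M-V/def2-TZVP//B3LYP-D3(BJ)/def2-SVP in the gas phase.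

Now the two products. Their formation from the ring comes with a reaction energy of -16.8 kcal/mol in electronic energy between the minima at the two ends of the path at B3LYP-D3(BJ)/def2-SVP in the gas phase. In the same order of levels, the next entry is a reaction energy of -18.1 kcal/mol in electronic energy between the minima at the two ends of the path at B3LYP/def2-SVP//B3LYP-D3(BJ)/def2-SVP in the gas phase. Then comes a reaction energy of -12.4 kcal/mol in electronic energy between the minima at the two ends of the path at M06-2X/def2-TZVP//B3LYP-D3(BJ)/def2-SVP in the gas phase. The remaining level gives a reaction energy of -11.5 kcal/mol in electronic energy between the minima at the two ends of the path at ωB97M-V/def2-TZVP//B3LYP-D3(BJ)/def2-SVP in the gas phase.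

The third question concerns the barrier once more, and the levels keep their order. At B3LYP-D3(BJ)/def2-SVP, in electronic energy, the D3(BJ) dispersion term moves the barrier, counted from the minimum at the reactant end of the path, by 0.0 kcal/mol, which counts as about the same. For the next level, in electronic energy in the gas phase, the change from B3LYP-D3(BJ)/def2-SVP to M06-2X/def2-TZVP//B3LYP-D3(BJ)/def2-SVP raises the barrier, counted from the minimum at the reactant end of the path, by 2.1 kcal/mol. For the remaining level, in electronic energy in the gas phase, the change from B3LYP-D3(BJ)/def2-SVP to ωB97M-V/def2-TZVP//B3LYP-D3(BJ)/def2-SVP raises the barrier, counted from the minimum at the reactant end of the path, by 2.2 kcal/mol.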